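`C[C:3](=[O:5])[C@@H:1](c1cccnc1)[SiH3:8]>>C/[C:3]([O:5][SiH3:8])=[CH:1]/c1cccnc1`

`C[C:3](=[O:5])[C@H:1](c1ccncc1)[SiH3:8]>>C/[C:3]([O:5][SiH3:8])=[CH:1]/c1ccncc1`

Each of the two reactions drawn here, read from left to right, is a 1,3-shift of a silyl group from carbon to oxygen.

Both reactions share the same core: a methyl ketone, with C3 carrying the methyl group and double-bonded to O5. C3 is joined to C1, and C1 carries one hydrogen, the silyl group through Si8, and a pyridine ring. C1 is a stereocentre in each reactant. The bond changes are the same for the 3-pyridyl member and the 4-pyridyl member: the Si8-O5 bond forms and the Si8-C1 bond breaks. C1-C3 rises to a double bond, and C3-O5 drops to a single bond.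

The one group that differs is the pyridyl group. It sits directly on C1, the atom whose bond to Si8 breaks, and is attached there through a ring carbon. The ring has six atoms, one of them nitrogen. In the 3-pyridyl member, the ring nitrogen is separated from that ring carbon by one carbon on one side of the ring and three on the other. In the 4-pyridyl member, it is separated by two carbons on each side.

Each product is a silyl enol ether: O5 carries the silyl group, C3 carries O5 and the methyl group, and C1 carries its hydrogen and the pyridyl group.

The geometries come from B3LYP-D3(BJ)/def2-SVP for both kinds of energy, the harmonic frequencies from the same level; the numbers compared are barriers at B3LYP-D3(BJ)/def2-SVP in the gas phase; either member's barrier starts from the reactant at its lowest located minimum; two barriers that lie 1.0 kcal/mol or less apart count as too close to call; a free energy here means 298.15 K and an ideal gas at 1 atm for every molecule.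

In electronic energy one finds a barrier of 32.0 kcal/mol for the 3-pyridyl member and of 30.6 kcal/mol for the 4-pyridyl member, a gap of 1.4 kcal/mol with the 4-pyridyl member as the lower.

In free energy the barrier is 31.9 kcal/mol for the 3-pyridyl member and 31.1 kcal/mol for the 4-pyridyl member: the two lie 0.8 kcal/mol apart, too close to call.

From electronic energy to free energy the 3-pyridyl member's barrier moves by -0.1 kcal/mol and the 4-pyridyl member's by +0.5 kcal/mol; taken as the 4-pyridyl member's barrier less the 3-pyridyl member's, the gap is -1.4 kcal/mol in electronic energy and -0.8 kcal/mol in free energy, a move of 0.6 kcal/mol.

Among 196 counted pairs that 185 reactions of the class form, the median size of a barrier's move is 0.4 kcal/mol, that of a gap's move 0.5 kcal/mol; 0.9 kcal/mol or less is the move of eight gaps in ten; among the 127 pairs with a called gap in electronic energy the order is the same in free energy for 105, the other way round for none and too close to call for 22; this pair is one of those counted.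

As for a further pair of this class, carry the gap over from electronic energy to free energy unchanged and allow 0.9 kcal/mol, which covers eight cases of ten; a single barrier moves no further here than a gap: 0.4 kcal/mol in the median against 0.5 kcal/mol; the 0.9 kcal/mol comes from the spread of the gaps' moves and says nothing of the error of the harmonic treatment.

Worked on this pair: a move of 0.6 kcal/mol, within the allowance of 0.9 kcal/mol; the 4-pyridyl member has the lower barrier in electronic energy; in free energy the two are too close to call.

How often such an estimate holds was counted on some computed cases of the class; for further cases it may hold less often.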